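`COC(=O)[C:5]#[N+:7][S-:3].C[C:6](C)=[CH:4]C=O`

C5 carries the ester group and is triple-bonded to N7, and S3 sits on N7 with the negative charge. The other partner has two methyl groups on C6 and the aldehyde group on C4, with a double bond between those two carbons. The reaction as drawn is `COC(=O)[C:5]#[N+:7][S-:3].C[C:6](C)=[CH:4]C=O>>COC(=O)[C:5]1=[N:7][S:3][C@H:4](C=O)[C:6]1(C)C`. C5-C6 forms and S3-C4 forms, while C6-C4 drops to a single bond. In the product, C5 and N7 are joined by a double bond. The product carries a five-membered ring.

As drawn, from left to right, this step is a 1,3-dipolar cycloaddition of a nitrile sulfide to an alkene.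

The forecaster expected a penalty from joining C5 and its ester to C6, a carbon that would end up quaternary. It reasoned that a high-energy dipole should be easily trapped, and it thought that this would keep the barrier down. The forecaster reasoned that two new bonds would replace two pi bonds. It expected a weak dipole to give way to a stable ring. It expected a great deal of energy to be released, with the lost conjugation between alkene and aldehyde taking back only part of it.

The level is ωB97M-V/def2-TZVP//B3LYP-D3(BJ)/def2-SVP in the gas phase and the energies are given in electronic energy, unless something else is named; a barrier is counted from the separated molecules. The climb to the saddle point comes out as a barrier of 8.4 kcal/mol in electronic energy above the separated molecules at ωB97M-V/def2-TZVP//B3LYP-D3(BJ)/def2-SVP in the gas phase. The blind forecast of 13.0 kcal/mol for the barrier in electronic energy above the separated molecules at ωB97M-V/def2-TZVP//B3LYP-D3(BJ)/def2-SVP in the gas phase was 4.6 kcal/mol too high.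

Now the same saddle point in other kinds of energy. Counting zero-point energy gives a barrier of 9.5 kcal/mol in electronic energy with zero-point energy above the separated molecules at ωB97M-V/def2-TZVP//B3LYP-D3(BJ)/def2-SVP in the gas phase. The enthalpy of activation is the heat content of the saddle point minus that of the starting molecules, with vibrational energy counted in. Next comes a barrier of 8.9 kcal/mol in enthalpy above the separated molecules at ωB97M-V/def2-TZVP//B3LYP-D3(BJ)/def2-SVP in the gas phase. The free energy brings a barrier of 22.7 kcal/mol in free energy (harmonic, 1 atm) above the separated molecules at ωB97M-V/def2-TZVP//B3LYP-D3(BJ)/def2-SVP in the gas phase. Going from electronic energy to free energy (harmonic, 1 atm) at B3LYP-D3(BJ)/def2-SVP in the gas phase raises the barrier, counted from the separated molecules, by 14.3 kcal/mol. The treatment of the low modes gives a barrier of 23.4 kcal/mol in free energy (low modes after Grimme, 1 atm) above the separated molecules at ωB97M-V/def2-TZVP//B3LYP-D3(BJ)/def2-SVP in the gas phase. The standard state comes in with a barrier of 20.8 kcal/mol in free energy (harmonic, 1 M) above the separated molecules at ωB97M-V/def2-TZVP//B3LYP-D3(BJ)/def2-SVP in the gas phase, and beside it stands a barrier of 21.5 kcal/mol in free energy (low modes after Grimme, 1 M) above the separated molecules at ωB97M-V/def2-TZVP//B3LYP-D3(BJ)/def2-SVP in the gas phase.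

The next comparison keeps the structures and changes the method. On the geometries optimised at B3LYP-D3(BJ)/def2-SVP, the saddle point's and those of the minima on both sides, the barrier in electronic energy above the separated molecules in the gas phase comes to 3.6 kcal/mol at B3LYP-D3(BJ)/def2-SVP, 3.9 kcal/mol at B3LYP-D3(BJ)/6-31G(d), 7.8 kcal/mol at M06-2X/6-311+G(d,p), 3.3 kcal/mol at PBE0-D3(BJ)/def2-SVP and 8.4 kcal/mol at ωB97M-V/def2-TZVP. In electronic energy in the gas phase, the change from B3LYP-D3(BJ)/def2-SVP to B3LYP-D3(BJ)/6-31G(d)//B3LYP-D3(BJ)/def2-SVP moves the barrier, counted from the separated molecules, by 0.3 kcal/mol, which counts as about the same. In electronic energy in the gas phase, the change from B3LYP-D3(BJ)/def2-SVP to PBE0-D3(BJ)/def2-SVP//B3LYP-D3(BJ)/def2-SVP moves the barrier, counted from the separated molecules, by 0.3 kcal/mol, which counts as about the same. In electronic energy in the gas phase, the change from B3LYP-D3(BJ)/def2-SVP to M06-2X/6-311+G(d,p)//B3LYP-D3(BJ)/def2-SVP raises the barrier, counted from the separated molecules, by 4.2 kcal/mol.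

Past the saddle point the path runs on to the ring. The step ends with a -42.9 kcal/mol reaction energy in electronic energy between the minima at the two ends of the path at ωB97M-V/def2-TZVP//B3LYP-D3(BJ)/def2-SVP in the gas phase. The same path shows a -28.8 kcal/mol reaction energy in electronic energy between the minima at the two ends of the path at B3LYP-D3(BJ)/def2-SVP in the gas phase. The two sides show a -53.7 kcal/mol reaction energy in electronic energy between the separate, relaxed molecules of the two sides at ωB97M-V/def2-TZVP//B3LYP-D3(BJ)/def2-SVP in the gas phase. The blind forecast of -42.0 kcal/mol for the reaction energy in electronic energy between the separate, relaxed molecules of the two sides at ωB97M-V/def2-TZVP//B3LYP-D3(BJ)/def2-SVP in the gas phase was 11.7 kcal/mol too high.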